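The furan `CO[c:9]1[cH:7][cH:6]o[cH:4]1` carries a methoxy group on C9, and C9 is bonded to C4 and C7. Its ring oxygen lies between C4 and C6, the two carbons that are to react. In the oxazol-2-yl member the partner is the aldehyde `[O:2]=[CH:8]Cc1ncco1`, with the carbonyl atoms C8 and O2 and a methylene carbon on C8 that bears an oxazol-2-yl ring. In the fluoro member the partner is `[O:2]=[CH:8]CF`, where the same methylene carbon bears a fluorine. Neither group stands on a reacting atom: each sits on the carbon next to C8, and the furan is the same in both members. The reaction as drawn for the oxazol-2-yl member is `CO[c:9]1[cH:7][cH:6]o[cH:4]1.c1coc(C[CH:8]=[O:2])n1>>CO[C:9]1=[CH:7][C@@H:6]2O[C@H:4]1[C@H:8](Cc1ncco1)[O:2]2`. Two bonds form, C4-C8 and C6-O2. C8-O2 drops to a single bond, C4-C9 and C7-C6 drop to single bonds, and C9-C7 rises to a double bond. In the product `CO[C:9]1=[CH:7][C@H:6]2[O:2][C@@H:8](Cc3ncco3)[C@@H:4]1O2`, C4 and C6 are linked along three paths: through the ring oxygen, through C9 and C7, and through C8 and O2. The reacting atoms form a ring of six atoms at the transition state, endo in both members.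

From these structures the forecaster reasoned that electrons would flow from the methoxy-bearing furan into the carbonyl. It reasoned that the barrier should respond mainly to how electron-poor C8 would be. The forecaster judged that fluorine should withdraw electrons strongly through the sigma framework. It expected the oxazol-2-yl ring to withdraw them by induction and to be weaker than fluorine at lowering the carbonyl acceptor orbital. The forecaster also expected repulsion from the arm carrying the oxazol-2-yl ring, and that repulsion should point the same way. It thought the effect would have to pass through one intervening carbon. The forecaster concluded that the fluoro member would have the lower barrier, and that the gap would stay limited.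

The setting, unless another is named: electronic energy, ωB97M-V/def2-TZVP//B3LYP-D3(BJ)/def2-SVP, the gas phase, with a barrier measured from the separated molecules. On the order of the two barriers, the blind forecast that the fluoro member would have the lower barrier holds: the barrier in electronic energy above the separated molecules at ωB97M-V/def2-TZVP//B3LYP-D3(BJ)/def2-SVP in the gas phase for the fluoro member, 15.9 kcal/mol, is lower than that for the oxazol-2-yl member, 17.2 kcal/mol. The blind forecast of 2.5 kcal/mol for the gap by which the fluoro member would lie below the other, both barriers taken in electronic energy above the separated molecules at ωB97M-V/def2-TZVP//B3LYP-D3(BJ)/def2-SVP in the gas phase, came out 1.2 kcal/mol too large, which counts as a hit. Between the two members, the barrier in electronic energy above the separated molecules at ωB97M-V/def2-TZVP//B3LYP-D3(BJ)/def2-SVP in the gas phase of the oxazol-2-yl member lies 1.3 kcal/mol above that of the fluoro member.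

By bond order is meant the Wiberg bond order in the IAO basis, by charge the IAO charge, at B3LYP-D3(BJ)/def2-SVP. The transition states are read from C8 outward, C8 being the carbon beside the varied group. The charge on C8 at the transition state of the oxazol-2-yl member, 0.15 e, is more positive than that at the transition state of the fluoro member, 0.12 e. Of the two new bonds, C4-C8 is the one at C8. At the transition state of the oxazol-2-yl member, C4-C8 is further along than C6-O2, and at the transition state of the fluoro member, C4-C8 is further along than C6-O2. The transition state is central in both members. Beyond C8, the two members are about the same in the mean share of their change in bond order that the two forming bonds have made, the charge on C4, the charge on C6, the charge on O2 and the synchronicity, all at the transition state. The step ends at the products: the reaction energy in electronic energy between the separate, relaxed molecules of the two sides at ωB97M-V/def2-TZVP//B3LYP-D3(BJ)/def2-SVP in the gas phase for the fluoro member, -6.9 kcal/mol, and that for the oxazol-2-yl member, -7.5 kcal/mol, are about the same. Finally, the barrier in electronic energy above the separated molecules at B3LYP-D3(BJ)/def2-SVP in the gas phase for the oxazol-2-yl member, 14.0 kcal/mol, is higher than that for the fluoro member, 12.6 kcal/mol.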